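In the step `C[Si](C)(C)[C:8]1=[N:1][C@@H:2](C)[CH2:6]1>>C[Si](C)(C)[C:8](=[CH2:6])/[N:1]=[CH:2]/C`, the groups at the reacting atoms can be read directly from the drawing. A trimethylsilyl group sits on C8, a methyl group and one hydrogen sit on C2, and C6 carries two hydrogens and no further group. N1 stands between C8 and C2 and bears no group of its own. The reactant `C[C@H:2]1[CH2:6][C:8]([Si](C)(C)C)=[N:1]1` is a four-membered ring of C8, N1, C2 and C6, with a carbon-nitrogen double bond between C8 and N1 as its one double bond. C2 has four different neighbours in this ring, hydrogen, the methyl group, N1 and C6, and it is drawn as a stereocentre. The product `[CH2:6]=[C:8](/[N:1]=[CH:2]/C)[Si](C)(C)C` is an open chain in the atom sequence C6, C8, N1, C2. C6 is now a methylene end, doubly bonded to C8. C8 holds the trimethylsilyl group and a single bond to N1, and N1 is doubly bonded to C2, which keeps its hydrogen and its methyl group and is a stereocentre no longer.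

The step drawn here, read from left to right, is a four-electron ring opening of a 1-azetine.

Going through the drawn bonds one at a time gives the account of the step. C6-C2 breaks, and it is the one bond of the step that is lost. C6-C8 rises to a double bond. N1-C2 rises to a double bond. C8-N1 drops to a single bond. Each of the four bonds of the ring stands in this list, and no two atoms that were unbonded in the reactant become bonded in the product. The trimethylsilyl group stays on C8 on both sides of the arrow, the methyl group stays on C2, and no hydrogen changes its atom. In the product, then, the silyl-bearing C8 is an inner atom of the chain, the methyl-bearing C2 is one terminus, and the unsubstituted C6 is the other. These four bonds are the ones to follow along the path between the two structures.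

How far a bond has come means the share that it has made of its change in Wiberg bond order between the path's two ends; energies are electronic, at B3LYP-D3(BJ)/def2-SVP, in the gas phase, counted from the minimum at the reactant end of the path. This step's barrier is 31.5 kcal/mol and its reaction energy -10.1 kcal/mol. The saddle point has C6-C2 at 2.09 Å (bond order 0.59). There the breaking bond has come 42% of its way; in its class, 284 steps computed alike, the median is 46% and eight of ten lie between 44% and 50%: this step lies under the lower end of that span. Halved at the median of their reaction energies, -6.2 kcal/mol, these steps show a median of 45% at the saddle points of the more downhill half and of 47% in the other half: in this class the bonds have come less far at the saddle points of the more downhill steps; this step is of the more downhill half. Three classes computed alike, in the order of their median reaction energies, each with that median and with the median of how far the bonds have come at its saddle points: a 1,3-dipolar cycloaddition of a diazo compound to an alkyne, 233 steps: -44.0 kcal/mol, 27%; a transfer of two hydrogens from an amine borane to an imine, 36 steps: -19.1 kcal/mol, 38%; this step's class, 284 steps: -6.2 kcal/mol, 46%. A next step of this step's class has 4 points to allow for around the class's median: eight of ten or more of its steps keep within that; less far the more downhill that next step is.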